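Notes to self, straight off the drawing: `[CH2:8]=[S+:9][O-:5].CC(C)C(=O)[CH:4]=[CH2:2]>>CC(C)C(=O)[C@@H:4]1[CH2:8][S:9][O:5][CH2:2]1`. On the alkene `[CH2:2]=[CH:4]C(=O)C(C)C`, C4 carries one hydrogen and a ketone carbonyl group, whose carbonyl carbon also holds an isopropyl group, while C2 is a methylene end with two hydrogens and nothing else. In the partner `[CH2:8]=[S+:9][O-:5]`, C8 is a methylene end double-bonded to S9, S9 bears the formal plus charge, and O5, joined to S9, bears the formal minus charge.

The step drawn here, read from left to right, is a 1,3-dipolar cycloaddition of a sulfine (a thiocarbonyl oxide) to an alkene.

The product `CC(C)C(=O)[C@H:4]1[CH2:2][O:5][S:9][CH2:8]1` is one neutral molecule with a five-membered ring holding C4, C8, S9, O5 and C2. Two bonds form: C8-C4 joins the methylene end of the sulfine to the carbon bearing the carbonyl group, and O5-C2 joins the oxygen to the methylene end of the alkene. Nothing breaks outright as drawn. C8-S9 drops to a single bond, and C4-C2 drops to a single bond. Both formal charges are gone on the product side, where S9 is a neutral ring sulfur. C4 keeps its hydrogen and the isopropyl ketone side chain, and it is drawn as a stereocentre. C8 and C2 are ring methylenes.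

A reaction energy is the difference between the separate, relaxed molecules of the two sides; one set of geometries, optimised at B3LYP-D3(BJ)/def2-SVP, serves both levels; the comparison is of electronic energies in the gas phase. From B3LYP-D3(BJ)/def2-SVP to B3LYP-D3(BJ)/def2-TZVP this step's reaction energy goes from -43.5 kcal/mol to -26.7 kcal/mol, a shift of +16.8 kcal/mol. Among the 512 steps counted for this class, the median shift is +18.3 kcal/mol and eight of ten fall between +17.3 kcal/mol and +19.8 kcal/mol; this step is among those counted and lies under that span. Given a further step of the class, the estimate of the reaction energy at B3LYP-D3(BJ)/def2-TZVP is the value at B3LYP-D3(BJ)/def2-SVP plus 18.3 kcal/mol, usually to within 1.5 kcal/mol (how far the span above reaches from its median); such a margin covers the move from one level to the other and says nothing of the error left at the second. On this step: -43.5 kcal/mol plus 18.3 kcal/mol gives -25.2 kcal/mol; the calculation at B3LYP-D3(BJ)/def2-TZVP has -26.7 kcal/mol, a gap of 1.5 kcal/mol, inside the margin; since the margin is the span's longer side, a step beyond the end nearer the median can still lie inside it.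

How often such an estimate holds was counted on some computed cases of the class; for further cases it may hold less often.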